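We start with the two molecules on the board: `CC[C:4]1=[CH:2][CH:6]=[CH:9]C1.COC(=O)C[CH:5]=[O:1]>>CC[C@:4]12C[C@H:9]([CH:6]=[CH:2]1)[O:1][C@H:5]2CC(=O)OC`. The five-membered ring carries an ethyl group on C4, and C4 is one end of the C4-C2 double bond. C9, at the other end of the diene, carries only hydrogen and stands next to the ring methylene. In the other molecule, C5 is the aldehyde carbon, double-bonded to O1, and a methylene links C5 to the methyl ester group.

As drawn, from left to right, this step is a hetero-Diels-Alder reaction of a diene with a heterodienophile.

Two bonds form, C4-C5 and C9-O1. C5-O1 drops to a single bond, C4-C2 and C6-C9 each drop to a single bond, and C2-C6 rises to a double bond. At the saddle point the reacting atoms form a ring of six atoms, and the shape is exo.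

We work with one set of geometries: the saddle point and the minima on both sides are optimised at B3LYP-D3(BJ)/def2-SVP in the gas phase, and every other level is a single point on those geometries. How high is this saddle point? And how far does that number differ from level to level?

Unless something else is named, barriers are counted from the separated molecules and given in electronic energy, in the gas phase, at B3LYP-D3(BJ)/def2-SVP.

We take the shifts before the barriers, beginning with the dispersion term: at B3LYP-D3(BJ)/def2-SVP, in electronic energy, the D3(BJ) dispersion term lowers the barrier, counted from the separated molecules, by 10.0 kcal/mol. Now we bring in a level with another name and another basis set: from B3LYP-D3(BJ)/def2-SVP to M06-2X/6-31G(d)//B3LYP-D3(BJ)/def2-SVP the barrier, counted from the separated molecules, moves by 1.0 kcal/mol: the two values count as about the same; both barriers are in electronic energy in the gas phase. Another level joins it on the board: from B3LYP-D3(BJ)/def2-SVP to PBE0-D3(BJ)/def2-SVP//B3LYP-D3(BJ)/def2-SVP the barrier, counted from the separated molecules, falls by 2.5 kcal/mol; both barriers are in electronic energy in the gas phase. Two levels remain, one functional on two basis sets. For the first of them, from B3LYP-D3(BJ)/def2-SVP to ωB97X-D/def2-SVP//B3LYP-D3(BJ)/def2-SVP the barrier, counted from the separated molecules, rises by 2.7 kcal/mol; both barriers are in electronic energy in the gas phase. For the second, from B3LYP-D3(BJ)/def2-SVP to ωB97X-D/def2-TZVP//B3LYP-D3(BJ)/def2-SVP the barrier, counted from the separated molecules, rises by 7.0 kcal/mol; both barriers are in electronic energy in the gas phase.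

With the shifts written down, we can put up the barriers themselves, level by level: on the geometries optimised at B3LYP-D3(BJ)/def2-SVP, the saddle point's and those of the minima on both sides, the barrier in electronic energy above the separated molecules in the gas phase comes to 16.3 kcal/mol at B3LYP-D3(BJ)/def2-SVP, 26.3 kcal/mol at B3LYP/def2-SVP, 17.3 kcal/mol at M06-2X/6-31G(d), 13.8 kcal/mol at PBE0-D3(BJ)/def2-SVP, 19.0 kcal/mol at ωB97X-D/def2-SVP and 23.3 kcal/mol at ωB97X-D/def2-TZVP.

Now the other end of the path: how does the relaxed product stand against the two separate molecules? The calculation assigns the step a reaction energy that comes to -11.2 kcal/mol in electronic energy between the separate, relaxed molecules of the two sides at B3LYP-D3(BJ)/def2-SVP in the gas phase. Beside it we write a reaction energy that comes to -1.5 kcal/mol in electronic energy between the separate, relaxed molecules of the two sides at B3LYP/def2-SVP//B3LYP-D3(BJ)/def2-SVP in the gas phase. Then come a reaction energy that comes to -18.1 kcal/mol in electronic energy between the separate, relaxed molecules of the two sides at M06-2X/6-31G(d)//B3LYP-D3(BJ)/def2-SVP in the gas phase and a reaction energy that comes to -19.1 kcal/mol in electronic energy between the separate, relaxed molecules of the two sides at PBE0-D3(BJ)/def2-SVP//B3LYP-D3(BJ)/def2-SVP in the gas phase. The board closes with a reaction energy that comes to -16.1 kcal/mol in electronic energy between the separate, relaxed molecules of the two sides at ωB97X-D/def2-SVP//B3LYP-D3(BJ)/def2-SVP in the gas phase and a reaction energy that comes to -10.2 kcal/mol in electronic energy between the separate, relaxed molecules of the two sides at ωB97X-D/def2-TZVP//B3LYP-D3(BJ)/def2-SVP in the gas phase.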